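The reaction `C/[N:4]=[CH:8]/[O:5][c:1]1ccccn1>>C[N:4]([CH:8]=[O:5])[c:1]1ccccn1` asks for one bond to be made and one to be broken: C1-N4 forms and C1-O5 breaks. What do the drawn structures say about the atoms involved? C1 is the carbon of the six-membered ring that stands beside the ring nitrogen. On the left it carries O5, and on the right it carries N4. What happens to the chain that links those two atoms? On the left, N4 is double-bonded to C8, which is single-bonded to O5. On the right, that arrangement is reversed: O5-C8 rises to a double bond and C8-N4 drops to a single bond. N4 keeps its methyl group throughout, and C8 keeps its hydrogen. The step drawn here, read from left to right, is a Chapman rearrangement.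

Before trusting any barrier for this step, a sceptic asks where the structures come from. The saddle point and the minima on both sides were optimised at B3LYP-D3(BJ)/def2-SVP, and the two further levels are single points on those structures. How high is the saddle point above the reactant? How much does that number depend on the level used for the energy? Every number needs its terms: the level is B3LYP-D3(BJ)/def2-SVP in the gas phase and the energies are given in electronic energy, unless something else is named; a barrier is counted from the reactant at its lowest located minimum.

Which way does each change of level go, and by how much? Start with the first single-point level: in electronic energy in the gas phase, the change from B3LYP-D3(BJ)/def2-SVP to M06-2X/6-311+G(d,p)//B3LYP-D3(BJ)/def2-SVP raises the barrier, counted from the reactant at its lowest located minimum, by 2.2 kcal/mol. For the second, in electronic energy in the gas phase, the change from B3LYP-D3(BJ)/def2-SVP to PBE0-D3(BJ)/def2-SVP//B3LYP-D3(BJ)/def2-SVP lowers the barrier, counted from the reactant at its lowest located minimum, by 1.1 kcal/mol.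

A shift still leaves open the height it applies to. What are the barriers themselves? Taking the three levels in the same order, with the saddle point and the minima on both sides kept as optimised at B3LYP-D3(BJ)/def2-SVP, the barrier in electronic energy above the reactant at its lowest located minimum in the gas phase comes to 40.0 kcal/mol at B3LYP-D3(BJ)/def2-SVP, 42.2 kcal/mol at M06-2X/6-311+G(d,p) and 38.8 kcal/mol at PBE0-D3(BJ)/def2-SVP.

The barrier describes only the climb from the reactant, so one question remains: what separates `C/N=C/Oc1ccccn1` and `CN(C=O)c1ccccn1` themselves? The calculation gives a -24.1 kcal/mol reaction energy in electronic energy between the separate, relaxed molecules of the two sides at B3LYP-D3(BJ)/def2-SVP in the gas phase. The single points on the same structures yield a -22.8 kcal/mol reaction energy in electronic energy between the separate, relaxed molecules of the two sides at M06-2X/6-311+G(d,p)//B3LYP-D3(BJ)/def2-SVP in the gas phase. Next comes a -25.4 kcal/mol reaction energy in electronic energy between the separate, relaxed molecules of the two sides at PBE0-D3(BJ)/def2-SVP//B3LYP-D3(BJ)/def2-SVP in the gas phase.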